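`C[C:8]1=[C:7](N)[O:4][O:6][CH2:1]1`

Five atoms carry every change in this step: C1, C8, C7, O4 and O6. In the reactant `C[C:8]1=[C:7](N)[O:4][O:6][CH2:1]1` they are joined one to the next in a closed loop, with a methyl group on C8 and an amino group on C7. In the product `C[C:8](/[C:7](N)=[O+:4]\[O-:6])=[CH2:1]` the chain is open. What has to happen between the two drawings? C1-O6 breaks, and that is the only bond given up outright. C1-C8 rises to a double bond, so C1 ends as a terminal methylene carbon. C7-C8 drops to a single bond. C7-O4 rises to a double bond, which leaves O4 with a formal positive charge and O6, now bound to O4 alone, with a formal negative one. The link between the two oxygen atoms is drawn the same on both sides. At the saddle point the reacting atoms form a ring of five atoms.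

A sceptic asks at once where that saddle point comes from. It was optimised, like the minima on both sides of it, at B3LYP-D3(BJ)/def2-SVP, and the other levels are single points on those geometries. Before any height is quoted, the convention must be fixed: what follows is electronic energy at B3LYP-D3(BJ)/def2-SVP in the gas phase wherever nothing else is named, with each barrier counted from the minimum at the reactant end of the path.

How high is the climb, then, and does the answer depend on who is asked? The calculation gives a barrier of 33.4 kcal/mol in electronic energy above the minimum at the reactant end of the path at B3LYP-D3(BJ)/def2-SVP in the gas phase. With the dispersion term left off, it gives a barrier of 34.1 kcal/mol in electronic energy above the minimum at the reactant end of the path at B3LYP/def2-SVP//B3LYP-D3(BJ)/def2-SVP in the gas phase. The third level yields a barrier of 40.4 kcal/mol in electronic energy above the minimum at the reactant end of the path at M06-2X/def2-TZVP//B3LYP-D3(BJ)/def2-SVP in the gas phase.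

What does the open chain cost against the closed reactant? At the geometry's own level the calculation finds a 20.7 kcal/mol reaction energy in electronic energy between the minima at the two ends of the path at B3LYP-D3(BJ)/def2-SVP in the gas phase. Next comes a 21.3 kcal/mol reaction energy in electronic energy between the minima at the two ends of the path at B3LYP/def2-SVP//B3LYP-D3(BJ)/def2-SVP in the gas phase. The third level returns a 25.0 kcal/mol reaction energy in electronic energy between the minima at the two ends of the path at M06-2X/def2-TZVP//B3LYP-D3(BJ)/def2-SVP in the gas phase.

Now the question that a reader of a single quoted barrier has to put: how much does the number move with the level? As for the dispersion term, at B3LYP-D3(BJ)/def2-SVP, in electronic energy, the D3(BJ) dispersion term moves the barrier, counted from the minimum at the reactant end of the path, by 0.7 kcal/mol, which counts as about the same. As for the third level, set against B3LYP-D3(BJ)/def2-SVP, M06-2X/def2-TZVP//B3LYP-D3(BJ)/def2-SVP raises the barrier, counted from the minimum at the reactant end of the path, by 7.0 kcal/mol, both in electronic energy in the gas phase.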